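The reactant is a five-membered ring of three carbons and two nitrogens that carries an amino group, two methyl groups on ring carbons and one methyl group on a ring nitrogen. The product holds a three-membered ring of two carbons and one nitrogen, with a methyl-substituted imine side chain attached to it. The labelled reaction is `C[c:6]1[n:9][c:3](N)[n:5](C)[c:4]1C>>C[C:6]1(/[C:4](C)=[N:5]/C)[N:9]=[C:3]1N`. As drawn, C3-C6 forms and N5-C3 breaks.

Atom by atom, the IAO charge, at B3LYP-D3(BJ)/def2-SVP, in e at the reactant end of the path, then at the transition state, then at the product end: C6 0.06, 0.00, 0.07; C4 0.01, 0.13, 0.17; N5 -0.11, -0.36, -0.30; C3 0.28, 0.32, 0.26; N9 -0.39, -0.32, -0.37. N5 is the ring nitrogen that bears the methyl group and becomes the imine nitrogen of the side chain; among the labelled atoms N5 has become more negative by 0.25 e on the way to the transition state, more than any other. C4 is the methyl-bearing ring carbon bonded to N5, the imine carbon of the product; among the labelled atoms C4 has become more positive by 0.12 e on the way to the transition state, more than any other.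

Once more in the order reactant end of the path, transition state, product end, the bonds that change have these Wiberg orders (IAO basis, at B3LYP-D3(BJ)/def2-SVP): C3-C6 0.02, 0.42, 0.96; N5-C3 1.20, 0.26, 0.01; C4-C6 1.55, 1.29, 0.98; C6-N9 1.24, 0.90, 0.87; N5-C4 1.13, 1.51, 1.87. C3 is the carbon that carries the amino group, and C6 is the methyl-bearing carbon that ends as the saturated corner of the three-membered ring; of the bonds that form or break, N5-C3, which breaks, has come furthest at the transition state, 79% of its change in bond order, and C3-C6, which forms, least, 43%. Over the bonds that form or break (C3-C6 and N5-C3), and not over those that only change their order, the synchronicity at the transition state comes to 0.70; at 1 all of them would have gone through the same share of their change in bond order. Reactant end of the path, transition state, product end: in that order, the sum of the Wiberg orders of the changing bonds that end at one atom: N5 (N5-C3 and N5-C4): 2.33, 1.77, 1.88, the transition state's the lowest of the three; C4 (C4-C6 and N5-C4): 2.68, 2.80, 2.85, the transition state's neither the lowest nor the highest of the three by as much as 0.10. At the saddle point four of the five labelled atoms form a ring, and for the passage of the amino-substituted ring through it the calculation finds a barrier of 92.8 kcal/mol in electronic energy above the minimum at the reactant end of the path at ωB97M-V/def2-TZVP//B3LYP-D3(BJ)/def2-SVP in the gas phase.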